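Student: How high is the barrier for this rearrangement, and how does the number depend on the level at which it is evaluated?

Begin with the bonds. In `Oc1ccc(/[CH:3]=[CH:8]\[CH2:1][O:6][CH:4]=[CH2:5])cc1` one bond has to be made, C5-C3, a new bond between the terminal carbon of the vinyl ether and the alkene carbon that carries the hydroxyphenyl ring. One bond has to go: O6-C1 breaks, and with it the ether link between the oxygen and the allylic methylene group is lost. The other four bonds of the chain change their order. C4-O6 rises to a double bond, which gives the aldehyde. C1-C8 rises to a double bond, which gives the terminal vinyl group. C5-C4 drops to a single bond, and C8-C3 drops to a single bond. What comes out is `Oc1ccc([C@@H:3]([CH2:5][CH:4]=[O:6])[CH:8]=[CH2:1])cc1`, with C3 now a stereocentre bearing the ring, the vinyl group and the chain that ends in the aldehyde.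

At the saddle point the reacting atoms C1, C8, C3, C5, C4 and O6 form a ring of six atoms, and its shape is a chair. The saddle point and the minima on both sides were optimised at B3LYP-D3(BJ)/def2-SVP; every other level is a single point on those geometries.

Now the energies need a convention: barriers are counted from the reactant at its lowest located minimum; unless something else is named they are given in electronic energy, in the gas phase, at B3LYP-D3(BJ)/def2-SVP. How high is the climb at the level of the geometries? The calculation gives a 30.4 kcal/mol barrier in electronic energy above the reactant at its lowest located minimum at B3LYP-D3(BJ)/def2-SVP in the gas phase. And the balance of the whole step? It comes out as a -11.5 kcal/mol reaction energy in electronic energy between the separate, relaxed molecules of the two sides at B3LYP-D3(BJ)/def2-SVP in the gas phase.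

What do the other levels say of the same saddle point? Take the two with the same functional name, one basis set and then the other. On the same geometries one obtains a 37.4 kcal/mol barrier in electronic energy above the reactant at its lowest located minimum at M06-2X/6-31G(d)//B3LYP-D3(BJ)/def2-SVP in the gas phase; going from B3LYP-D3(BJ)/def2-SVP to M06-2X/6-31G(d)//B3LYP-D3(BJ)/def2-SVP, in electronic energy in the gas phase, raises the barrier, counted from the reactant at its lowest located minimum, by 7.1 kcal/mol. With the other basis set one finds a 37.3 kcal/mol barrier in electronic energy above the reactant at its lowest located minimum at M06-2X/def2-TZVP//B3LYP-D3(BJ)/def2-SVP in the gas phase, and going from B3LYP-D3(BJ)/def2-SVP to M06-2X/def2-TZVP//B3LYP-D3(BJ)/def2-SVP, in electronic energy in the gas phase, raises the barrier, counted from the reactant at its lowest located minimum, by 6.9 kcal/mol.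

Next come the two levels that share another name. Going from B3LYP-D3(BJ)/def2-SVP to ωB97X-D/def2-SVP//B3LYP-D3(BJ)/def2-SVP, in electronic energy in the gas phase, raises the barrier, counted from the reactant at its lowest located minimum, by 7.4 kcal/mol. Going from B3LYP-D3(BJ)/def2-SVP to ωB97X-D/6-311+G(d,p)//B3LYP-D3(BJ)/def2-SVP, in electronic energy in the gas phase, raises the barrier, counted from the reactant at its lowest located minimum, by 4.8 kcal/mol.

One level remains, and for it the computed value is a 36.1 kcal/mol barrier in electronic energy above the reactant at its lowest located minimum at ωB97M-V/def2-TZVP//B3LYP-D3(BJ)/def2-SVP in the gas phase.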